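`[H]/[N:6]=[N:9]\[C:1](=O)[N:8](N)[CH3:4]`

Let us draw the ring on the board: H4, C4, N8, C1, N9, N6, the six reacting atoms as they stand at the saddle point. The reactant is `[H]/[N:6]=[N:9]\[C:1](=O)[N:8](N)[CH3:4]`. C1 is the carbonyl carbon, bonded to N9 on one side and to N8 on the other. N8 carries an amino group and the methyl carbon C4, and H4 is one of the hydrogens on C4. N9 is doubly bonded to N6, which carries a hydrogen of its own.

We read the changes around the ring. H4 leaves the methyl carbon, so C4-H4 breaks. It arrives on the terminal nitrogen, where N6-H4 forms. Across the ring, N8-C1 breaks, and the molecule falls into two fragments. In the drawn products C4-N8 rises to a double bond, C1-N9 rises to a double bond, and N9-N6 drops to a single bond. The fragments are `C=NN` and `NN=C=O`.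

Now we need energies, and with them a convention: the level is B3LYP-D3(BJ)/def2-SVP in the gas phase and the energies are given in electronic energy, unless something else is named; a barrier is counted from the minimum at the reactant end of the path. The saddle point and the minima on both sides were optimised there, and every other level is a single point on those structures.

What is open? How high is the barrier for this hydrogen transfer with cleavage? What does the dispersion term do to it? And what does a change of level do to it?

We take the shifts before the barriers. For the dispersion term, we write that at B3LYP-D3(BJ)/def2-SVP, in electronic energy, the D3(BJ) dispersion term lowers the barrier, counted from the minimum at the reactant end of the path, by 1.1 kcal/mol. For the other change, the calculation finds that going from B3LYP-D3(BJ)/def2-SVP to M06-2X/def2-TZVP//B3LYP-D3(BJ)/def2-SVP, in electronic energy in the gas phase, raises the barrier, counted from the minimum at the reactant end of the path, by 6.8 kcal/mol.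

Now we write the barriers themselves on the board: the barrier in electronic energy above the minimum at the reactant end of the path in the gas phase, always with the saddle point and the minima on both sides as optimised at B3LYP-D3(BJ)/def2-SVP, comes to 49.8 kcal/mol at B3LYP-D3(BJ)/def2-SVP, 50.9 kcal/mol at B3LYP/def2-SVP and 56.6 kcal/mol at M06-2X/def2-TZVP.

That leaves the two ends of the path. How do the paired fragments stand against the reactant? At the geometry's own level we have a reaction energy in electronic energy between the minima at the two ends of the path at B3LYP-D3(BJ)/def2-SVP in the gas phase that comes to 10.2 kcal/mol. With the dispersion term left out we write a reaction energy in electronic energy between the minima at the two ends of the path at B3LYP/def2-SVP//B3LYP-D3(BJ)/def2-SVP in the gas phase that comes to 9.1 kcal/mol. The third entry on the board is a reaction energy in electronic energy between the minima at the two ends of the path at M06-2X/def2-TZVP//B3LYP-D3(BJ)/def2-SVP in the gas phase that comes to 12.3 kcal/mol.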